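Question: for the shift of the allyl group in `C=CCOc1cccc(C(F)F)c1` from oxygen to a ring carbon, how high is the barrier, how long are the two changing bonds at the saddle point, and where on the path does that saddle point lie?

The forecaster could see the two drawn structures, the list of bonds that change, the method and the medium. It could see no energy, no optimised length and no bond order. What the drawings show is this. In the labelled reactant `FC(F)[c:7]1[cH:9][cH:13][cH:10][c:2]([O:4][CH2:1][CH:11]=[CH2:5])[cH:6]1` the oxygen O4 links the ring carbon C2 to the methylene carbon C1 of an allyl chain that runs through C11 to the terminal carbon C5. The difluoromethyl group stands on C7. In the product `[CH2:1]=[CH:11][CH2:5][C@@H:10]1[CH:13]=[CH:9][C:7](C(F)F)=[CH:6][C:2]1=[O:4]` the allyl chain is attached through C5 to C10, the ring carbon next to C2. So O4-C1 breaks and C10-C5 forms. C2-O4 rises to a double bond, C1-C11 rises to a double bond, and C11-C5 drops to a single bond. C10 ends with four single bonds and is a stereocentre.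

From these structures the forecaster reasoned toward its guesses as follows. It expected a single pericyclic shift through a cyclic arrangement of the reacting atoms. The forecaster thought that the dominant cost would be the ring giving up its cyclic conjugation on the way to the dienone. The forecaster argued that the difluoromethyl group should pull electron density out of the ring by induction, so that the barrier should stand a little above that of the unsubstituted ether. It would therefore start from a barrier typical of this family and add a small penalty. For the geometry, the forecaster pictured a stretched carbon-oxygen bond beside a forming carbon-carbon bond that would still be the longer of the two. The forecaster judged that both partial bonds would be of intermediate strength and that the ring would be only partly changed. The saddle point should therefore lie in the middle of the path.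

Now the calculation, beginning with the geometry. The optimised saddle point has the chair shape and a single imaginary frequency of 376i cm-1. The new bond comes out with C10-C5 measuring 2.20 Å at the transition state, against C10-C5 measuring 1.57 Å at the product end of the path. The blind forecast of 2.25 Å for C10-C5 at the transition state was 0.05 Å too long, which counts as a hit. The bond to oxygen starts with O4-C1 measuring 1.42 Å at the reactant end of the path, and the saddle point has O4-C1 measuring 2.13 Å at the transition state. On this second length, the forecast of 1.98 Å for O4-C1 was 0.15 Å too short, which counts as a hit.

The next question is how far each bond has come. A word on the measures used: the bond orders are of Wiberg's kind, in the IAO basis and the charges are IAO charges, at B3LYP-D3(BJ)/def2-SVP. The saddle point carries a bond order of 0.37 for C10-C5 at the transition state and a bond order of 0.29 for O4-C1. In terms of progress, C10-C5 has covered 39% of the way to its product bond order, while O4-C1 has covered 70% of the way to its product bond order. The chain and the carbonyl position change along with them, with a bond order of 1.45 for C2-O4, a bond order of 1.52 for C1-C11 and a bond order of 1.42 for C11-C5. For the pair of changing bonds, on average the two forming and breaking bonds stand at 55% of their change in bond order. As to the place of the saddle point on the path, the blind forecast that the transition state would be central holds: this is a central transition state.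

Last comes the energy, and its convention has to be fixed beforehand: what follows is electronic energy at PBE0-D3(BJ)/def2-SVP on geometries from B3LYP-D3(BJ)/def2-SVP in the gas phase wherever nothing else is named, with each barrier counted from the minimum at the reactant end of the path. The product end lies at a reaction energy in electronic energy between the minima at the two ends of the path at PBE0-D3(BJ)/def2-SVP//B3LYP-D3(BJ)/def2-SVP in the gas phase that comes to 12.9 kcal/mol. The climb to the chair saddle point is found as a barrier in electronic energy above the minimum at the reactant end of the path at PBE0-D3(BJ)/def2-SVP//B3LYP-D3(BJ)/def2-SVP in the gas phase that comes to 37.8 kcal/mol. The blind forecast of 32.0 kcal/mol for the barrier in electronic energy above the minimum at the reactant end of the path at PBE0-D3(BJ)/def2-SVP//B3LYP-D3(BJ)/def2-SVP in the gas phase was 5.8 kcal/mol too low.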